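Take this step: `CC(C)[C:9]1=[C:8](Cl)[C@H:1]2CC[C@@H:2]1[C:3]2=[O:6]>>CC(C)[C:9]1=[CH:2]CC[CH:1]=[C:8]1Cl.[C-:3]#[O+:6]`. The forecaster thought at once that the bridge with its oxygen should leave in a single event. The step drawn here, read from left to right, is a cheletropic loss of carbon monoxide from a cyclic ketone to a diene.

Go through the drawing slowly, as you would at the board. C3 carries O6 and is bonded to both bridgeheads, C1 and C2. What else is there? A six-membered ring runs through C1, C8, C9, C2 and two methylene groups, and C8 and C9 share its double bond. C8 carries the chlorine, and C9 carries the isopropyl group. Compare the two sides and you can read off the work to be done: C1-C3 and C2-C3 break, C1-C8 and C9-C2 each rise to a double bond, C3-O6 rises to a triple bond, and C8-C9 drops to a single bond.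

What did the forecaster make of this? It reasoned that the electrons of the two breaking bonds would flow into a new pi system in a single event. The forecaster argued that no radicals or ions would need to form in full. A single ring alkene should still offer less help than two would. The forecaster judged the barrier from those two thoughts. The forecaster concluded that the large geometric change would make the transition state look central.

And the two breaking bonds? The forecaster reasoned that they need not stretch in step. Whichever stretched ahead would place developing electron density on the neighbouring allylic framework. The forecaster mistakenly expected the chlorine-bearing side to accommodate that density through its lone pairs, which in fact donate electron density rather than accept it. On the forecaster's premise, C1-C3 should then be the longer bond at the transition state, and C2-C3 should lag.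

Now to the calculation. Energies are given in electronic energy at ωB97M-V/def2-TZVP//B3LYP-D3(BJ)/def2-SVP in the gas phase, unless something else is named, and a barrier is counted from the reactant at its lowest located minimum. How high is the climb? The computed path needs a barrier of 39.2 kcal/mol in electronic energy above the reactant at its lowest located minimum at ωB97M-V/def2-TZVP//B3LYP-D3(BJ)/def2-SVP in the gas phase. The blind forecast of 32.0 kcal/mol for the barrier in electronic energy above the reactant at its lowest located minimum at ωB97M-V/def2-TZVP//B3LYP-D3(BJ)/def2-SVP in the gas phase came out 7.2 kcal/mol too low.

Next, what do you find at the bridge? The path opens with C1-C3 measuring 1.55 Å at the reactant end of the path and passes through C1-C3 measuring 2.10 Å at the transition state. The forecast of 2.25 Å for C1-C3 came out 0.15 Å too long, which counts as a hit. For the other bridge bond, the optimised structures have C2-C3 measuring 1.54 Å at the reactant end of the path, then C2-C3 measuring 2.10 Å at the transition state. The forecast of 2.05 Å for C2-C3 came out 0.05 Å too short, which counts as a hit.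

What do the two bonds do along the way? Along the path C1-C3 and C2-C3 change together, and at the transition state, C1-C3 and C2-C3 are about equally far along. The saddle point has a single imaginary frequency of 485i cm-1, and of the stretching of the two breaking bonds in the imaginary mode, C1-C3 makes up 50%.

How far has the bonding come at that point? Charges are IAO charges and bond orders are Wiberg bond orders in the IAO basis, at B3LYP-D3(BJ)/def2-SVP. The computed structure has a bond order of 0.39 for C1-C3 at the transition state and a bond order of 0.40 for C2-C3. In the ring, it has a bond order of 1.37 for C1-C8, a bond order of 1.36 for C9-C2 and a bond order of 1.35 for C8-C9. The departing fragment shows a bond order of 2.22 for C3-O6. Its carbon starts with 0.40 e on C3 at the reactant end of the path and passes to 0.19 e on C3 at the transition state. On average the two breaking bonds stand at 57% of their change in bond order. The blind forecast that the transition state would be central holds: the transition state is central.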